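Notes to self on this cycloaddition, starting from the drawings. The first molecule is `CC(C)(C)[C:4]#[N+:9][N-:6]C`. A tert-butyl group sits on C4 and a methyl group sits on N6. N9 stands between them, triply bonded to C4 and carrying the positive formal charge, while the negative one sits on N6. The second molecule is `OC[C:2]#[CH:8]`, with a hydroxymethyl group on C2 and a plain hydrogen on C8.

The two ends of the chain C4, N9, N6 each have to find an alkyne carbon, and there are two ways of pairing them. The substituted carbon at nitrogen path is `CC(C)(C)[C:4]#[N+:9][N-:6]C.OC[C:2]#[CH:8]>>CC(C)(C)[c:4]1[n:9][n:6](C)[c:2](CO)[cH:8]1`. Here C4-C8 forms and N6-C2 forms, which gives `Cn1nc(C(C)(C)C)cc1CO`. The substituted carbon at carbon path is `CC(C)(C)[C:4]#[N+:9][N-:6]C.OC[C:2]#[CH:8]>>CC(C)(C)[c:4]1[n:9][n:6](C)[cH:8][c:2]1CO`. Here C4-C2 forms and N6-C8 forms, which gives `Cn1cc(CO)c(C(C)(C)C)n1`. Each product has a five-membered ring. In the second one, the tert-butyl and hydroxymethyl groups sit on neighbouring ring carbons. In the first one, the hydroxymethyl group sits next to the nitrogen that bears the methyl group.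

The forecaster reasoned that the occupied frontier orbital of the dipole would have its larger lobe on C4. It expected the accepting orbital of the alkyne to have its larger lobe on the terminal carbon C8. The forecaster reasoned that the best orbital match would pair C4 with C8 and leave N6 to close onto C2. The forecaster argued that the tert-butyl group on C4 would get in the way of the hydroxymethyl group on C2 if those two carbons had to bond. It thought that the hydrogen on C8 would give the tert-butyl group no such trouble. The forecaster expected that the substituted carbon at nitrogen path would have the lower barrier. It also guessed a size for the gap between the two barriers.

The level is ωB97M-V/def2-TZVP//B3LYP-D3(BJ)/def2-SVP in the gas phase, the energies are given in electronic energy and a barrier is counted from the separated molecules, unless something else is named. On the ranking of the two paths, the blind forecast that the substituted carbon at nitrogen path would have the lower barrier holds: the barrier in electronic energy above the separated molecules at ωB97M-V/def2-TZVP//B3LYP-D3(BJ)/def2-SVP in the gas phase on the substituted carbon at carbon path, 5.9 kcal/mol, is higher than that on the substituted carbon at nitrogen path, 1.9 kcal/mol. The blind forecast of 2.5 kcal/mol for the gap by which the substituted carbon at nitrogen path would lie below the other, both barriers taken in electronic energy above the separated molecules at ωB97M-V/def2-TZVP//B3LYP-D3(BJ)/def2-SVP in the gas phase, came out 1.5 kcal/mol too small, which counts as a hit.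

Putting the barriers side by side, the substituted carbon at nitrogen path is favoured over the substituted carbon at carbon path, of the paths computed, and the barrier in electronic energy above the separated molecules at ωB97M-V/def2-TZVP//B3LYP-D3(BJ)/def2-SVP in the gas phase of the substituted carbon at nitrogen path lies 4.0 kcal/mol below that of the substituted carbon at carbon path. Beside that gap I want the second pair of barriers on hand: the barrier in electronic energy above the separated molecules at B3LYP-D3(BJ)/def2-SVP in the gas phase on the substituted carbon at carbon path, 2.6 kcal/mol, is higher than that on the substituted carbon at nitrogen path, -3.9 kcal/mol. Turning to the two products, the reaction energy in electronic energy between the separate, relaxed molecules of the two sides at ωB97M-V/def2-TZVP//B3LYP-D3(BJ)/def2-SVP in the gas phase on the substituted carbon at nitrogen path, -115.4 kcal/mol, is lower than that on the substituted carbon at carbon path, -113.4 kcal/mol.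

Next I look at the two saddle points. Bond orders are Wiberg bond orders in the IAO basis and charges are IAO charges, at B3LYP-D3(BJ)/def2-SVP. What the paths share comes here: the transition state is early in both paths, and the mean share of their change in bond order that the two forming bonds have made at the transition state of the substituted carbon at carbon path, 16%, and that at the transition state of the substituted carbon at nitrogen path, 16%, are about the same.

The balance between the two new bonds of each path is a separate matter, and here the pair parts ways: the synchronicity at the transition state of the substituted carbon at nitrogen path, 0.83, is smaller than that at the transition state of the substituted carbon at carbon path, 0.95. Looking at the new bonds of the substituted carbon at carbon path, N6-C8 and C4-C2 are about equally far along at the transition state of the substituted carbon at carbon path.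

Charges are the other contrast. The carbon end of the dipole comes up now: the charge on C4 at the transition state of the substituted carbon at carbon path, -0.01 e, is more negative than that at the transition state of the substituted carbon at nitrogen path, 0.05 e. On the alkyne, the substituted carbon at carbon path shows C2 with a charge of -0.09 e at the transition state of the substituted carbon at carbon path and C8 with a charge of -0.22 e. The same alkyne appears on the substituted carbon at nitrogen path as C8 with a charge of -0.25 e at the transition state of the substituted carbon at nitrogen path and C2 with a charge of -0.04 e. That leaves the nitrogen end of the dipole: the charge on N6 at the transition state of the substituted carbon at carbon path, -0.20 e, is more positive than that at the transition state of the substituted carbon at nitrogen path, -0.25 e.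

Does the charge on N6 at the transition state go along with the barrier here?

In this pair the lower barrier in electronic energy above the separated molecules at ωB97M-V/def2-TZVP//B3LYP-D3(BJ)/def2-SVP in the gas phase goes with the more negative charge on N6 at the transition state.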